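`CC(=O)/[CH:7]=[N+:1](\C)[CH2-:9].N#CC[CH:4]=[CH2:8]>>CC(=O)[C@H:7]1[N:1](C)[CH2:9][CH2:8][C@@H:4]1CC#N`

`C=C/[CH:7]=[N+:1](\C)[CH2-:9].N#CC[CH:4]=[CH2:8]>>C=C[C@@H:7]1[N:1](C)[CH2:9][CH2:8][C@H:4]1CC#N`

Taken from left to right as drawn, the one reaction is a 1,3-dipolar cycloaddition of an azomethine ylide to an alkene and so is the other.

In the acetyl member and the vinyl member alike, the left-hand side holds the same alkene, whose C4-C8 double bond carries a cyanomethyl group on C4 and ends in a methylene group at C8. Its partner on that side is in each case an azomethine ylide built on the three atoms C7, N1 and C9, with a double bond between C7 and N1, a methyl group and a formal positive charge on N1, and a formal negative charge on the methylene carbon C9. The right-hand side of each reaction is one neutral molecule with a saturated ring of five atoms: N1, C7, C4, C8 and C9. That side has two bonds that the left-hand side lacks, C7-C4 and C9-C8. C4-C8 drops to a single bond, and C7-N1 drops to a single bond. Both formal charges are gone. The one changed group stands on C7: an acetyl group in the acetyl member, a vinyl group in the vinyl member. It sits directly on this atom, whose bonds change, on both sides: on the left-hand side at the end of the double bond to N1, on the right-hand side on the ring carbon bonded to N1 and C4.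

The four reaction energies are electronic energies, computed for the gas phase; lower means further towards the negative; at 1.0 kcal/mol or less apart, two reaction energies are too close to call; a reaction energy is, for both members, the difference between the separate, relaxed molecules of the two sides, left-hand side subtracted from right-hand side; structures are not part of the comparison: reactants and products are those optimised at B3LYP-D3(BJ)/def2-SVP for both levels. For the reaction energy at B3LYP/def2-SVP the calculation returns -47.0 kcal/mol for the acetyl member and -55.6 kcal/mol for the vinyl member, so that the vinyl member lies 8.6 kcal/mol lower. The acetyl member has a reaction energy of -55.9 kcal/mol at B3LYP-D3(BJ)/def2-SVP, the vinyl member one of -63.6 kcal/mol: the vinyl member is lower in reaction energy by 7.7 kcal/mol. The difference, the vinyl member's reaction energy less the acetyl member's, is what a formal exchange would cost or give: the vinyl member's reaction forwards together with the acetyl member's backwards. The acetyl member's reaction energy shifts by -8.9 kcal/mol between B3LYP/def2-SVP and B3LYP-D3(BJ)/def2-SVP; the vinyl member's shifts by -8.0 kcal/mol; that takes the difference from -8.6 kcal/mol to -7.7 kcal/mol: a change of 0.9 kcal/mol. For 381 pairs from 354 reactions of the class, the median sizes are 7.8 kcal/mol for the shift of a reaction energy and 0.7 kcal/mol for the change of a difference; in eight pairs out of ten the change stays at 1.3 kcal/mol or less; for the 302 pairs that can be ranked at B3LYP/def2-SVP, the ranking at B3LYP-D3(BJ)/def2-SVP is the same in 269, reversed in 2 and too close to call in 31; that count includes this pair. For one more pair from the class, the difference at B3LYP/def2-SVP serves as the estimate at B3LYP-D3(BJ)/def2-SVP, to within 1.3 kcal/mol eight times out of ten; the ranking is kept in 269 of 302 ranked pairs; the 0.7 kcal/mol of a difference compares with 7.8 kcal/mol for a reaction energy on its own: at least double; agreement between the two settings is counted; the accuracy of either level is a separate matter. For this pair the rule is off by 0.9 kcal/mol, a miss within the 1.3 kcal/mol that covers eight pairs in ten; at B3LYP/def2-SVP as at B3LYP-D3(BJ)/def2-SVP, the lower reaction energy belongs to the vinyl member.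

How often such an estimate holds was counted on some computed cases of the class; for further cases it may hold less often.

On the same geometries the more reliable ωB97M-V/def2-TZVP gives reaction energies of -63.1 kcal/mol for the acetyl member and -72.2 kcal/mol for the vinyl member.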